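`C[CH:8]=[C:7]=O.N#Cc1cccc([CH:3]=[O:9])c1>>C[C@H:8]1[C:7](=O)[O:9][C@H:3]1c1cccc(C#N)c1`

`O=[C:7]=[CH:8]F.N#Cc1cccc([CH:3]=[O:9])c1>>N#Cc1cccc([C@H:3]2[C@@H:8](F)[C:7](=O)[O:9]2)c1`

The two reactions drawn here belong to one class: read from left to right, each is a [2+2] cycloaddition of a ketene with a carbonyl compound to a beta-lactone.

The one change between the two drawings stands on C8, the end carbon of the ketene: the methyl member carries a methyl group there, the fluoro member a fluorine atom. C8 also bears one hydrogen in both. C7 is the middle carbon of the ketene, double-bonded to C8 and to its own oxygen. The partner is the same molecule in both members: a benzene ring with an aldehyde group and a cyano group meta to each other. C3 is the aldehyde carbon and O9 the aldehyde oxygen. The cyano group stands on the ring, away from the atoms that react.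

Two bonds form in each member: C8-C3 and C7-O9. C8, the atom with the changed group, is thus one end of a new bond. C8-C7 drops to a single bond, and C3-O9 drops to a single bond.

Each product holds a ring of four atoms. In that ring, C3 is bonded to C8 and O9, and C7 to C8 and O9. C7 keeps its outer oxygen as a carbonyl group, C3 bears the cyanophenyl ring, and C8 bears its hydrogen and the methyl group or the fluorine atom. C3 and C8 are stereocentres in both products.

The two barriers have one kind of zero: the separated molecules; the energies in both media rest on the geometries optimised in the gas phase; two barriers that lie 1.0 kcal/mol or less apart count as too close to call; the barriers are told in electronic energy, all of them at B3LYP-D3(BJ)/def2-SVP.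

In the gas phase the barrier is 18.4 kcal/mol for the methyl member and 7.9 kcal/mol for the fluoro member, a gap of 10.5 kcal/mol with the fluoro member as the lower.

In a conductor-like polarizable continuum model of acetonitrile, the methyl member has a barrier of 18.9 kcal/mol and the fluoro member one of 8.6 kcal/mol; between the two lies a gap of 10.3 kcal/mol, the fluoro member being the lower.

With the change of medium the methyl member's barrier moves by +0.5 kcal/mol and the fluoro member's by +0.7 kcal/mol; the fluoro member's barrier less the methyl member's makes a gap of -10.5 kcal/mol before the change and of -10.3 kcal/mol after, a move of 0.2 kcal/mol.

Across 455 counted pairs of 355 reactions in this class, a barrier's move has a median size of 0.9 kcal/mol, a gap's move one of 0.7 kcal/mol, and eight of ten gaps move by no more than 1.5 kcal/mol; counted over the 332 pairs whose gap is called in the gas phase: the same order in the conductor-like model of acetonitrile in 306, the other order in 5, too close to call in 21; this pair is among those counted.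

Where a further pair of the class comes in, the gap in the gas phase carries over to the conductor-like model of acetonitrile as it is, within 1.5 kcal/mol in eight cases of ten; against a gap's 0.7 kcal/mol, a barrier's own median move is 0.9 kcal/mol: more, but not twice as much; these numbers leave aside how near the continuum model comes to the truth.

The gap of this pair moves by 0.2 kcal/mol, which lies within the 1.5 kcal/mol of eight in ten; the fluoro member has the lower barrier in the gas phase and in the conductor-like model of acetonitrile alike: the order holds.

How often such an estimate holds was counted on some computed cases of the class; for further cases it may hold less often.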